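Notes to self on the aminocarbene plus divinylamine step. The forecaster could see the drawn structures, the list of bonds that change, the method and the medium. It could see no energy, no length and no bond order from the calculation.

What the drawings show: `[NH2+:8]=[CH-:5].C=CN[CH:9]=[CH2:4]>>[H]/[N:8]=[CH:5]/[CH:9](NC=C)[CH3:4]`. To fix the names, partner A is `[CH-:5]=[NH2+:8]`, which bears H8, C5 and N8, and partner B is `C=CN[CH:9]=[CH2:4]`, which bears C4 and C9. C5 bonds to C9, the carbon that carries the amine nitrogen, so C9-C5 forms. H8 leaves N8 and ends up on the terminal carbon, so N8-H8 breaks and C4-H8 forms. The second vinyl group on the amine nitrogen is drawn the same on both sides of the arrow.

Now the forecast, kept brief. The forecaster pictured a cyclic hydrogen-transfer step in which the carbon-carbon bond and the hydrogen shift would go in one event. It reasoned that the amine nitrogen should push density toward C4, so that C4 would be the place for the proton and C9 the place for a carbon nucleophile. It mistook partner A for only a weak nucleophile at carbon, though an aminocarbene is strongly nucleophilic there, and it thought that the alkene of partner B should be rich in electrons, so it expected no strong help from charge transfer. The forecaster argued that such a mismatch should keep the barrier up. On geometry, it reasoned that stretching the bond from nitrogen to hydrogen should be cheap and that C4 should be eager for the proton, so it expected N8-H8 to be clearly stretched at the saddle point. It expected C9-C5 still to be long there. The forecaster concluded that a long carbon-carbon contact with a hydrogen only partway across should mean a central transition state.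

On to the computed geometry, bond by bond. The optimised saddle point has C9-C5 at 2.27 Å at the transition state, and the same bond ends as C9-C5 at 1.52 Å at the product end of the path. The blind forecast of 2.20 Å for C9-C5 at the transition state is 0.07 Å shorter than the calculated value and counts as a hit. For the bond that gives up the hydrogen, the path starts with N8-H8 at 1.03 Å at the reactant end of the path and reaches N8-H8 at 1.21 Å at the transition state. On this length, the forecast of 1.30 Å for N8-H8 is 0.09 Å longer than the calculated value and counts as a hit. The receiving side, for completeness, shows C4-H8 at 1.52 Å.

Next question: how high is the barrier? Convention for my own later reading: unless something else is named, an energy here is an electronic energy at ωB97M-V/def2-TZVP on geometries from B3LYP-D3(BJ)/def2-SVP in the gas phase, and a barrier is counted from the separated molecules. It helps to see how the number is built at the level of the geometry: the 20.5 kcal/mol of electronic energy to distort partner A, the 11.4 kcal/mol of electronic energy to distort partner B and the electronic interaction energy of -25.1 kcal/mol between them add up to the barrier of 6.8 kcal/mol in electronic energy above the separated molecules at B3LYP-D3(BJ)/def2-SVP in the gas phase. Between the two partners, the electronic distortion energy of partner B at B3LYP-D3(BJ)/def2-SVP in the gas phase, 11.4 kcal/mol, is smaller than that of partner A, 20.5 kcal/mol. With the larger basis, one functional yields a 12.4 kcal/mol barrier in electronic energy above the separated molecules at M06-2X/def2-TZVP//B3LYP-D3(BJ)/def2-SVP in the gas phase. The reference value for these notes is a 13.3 kcal/mol barrier in electronic energy above the separated molecules at ωB97M-V/def2-TZVP//B3LYP-D3(BJ)/def2-SVP in the gas phase. As to the height, the blind forecast of 32.0 kcal/mol for the barrier in electronic energy above the separated molecules at ωB97M-V/def2-TZVP//B3LYP-D3(BJ)/def2-SVP in the gas phase lies 18.7 kcal/mol over the calculated value.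

Last question: where on the path does the saddle point sit? A word on definitions: the bond orders are of Wiberg's kind, in the IAO basis and the charges are IAO charges, at B3LYP-D3(BJ)/def2-SVP. Going through the bonds, C9-C5 has made 35% of its change in bond order at the transition state, and C4-H8 has made 34% of its change in bond order. For the bond to nitrogen, N8-H8 has made 37% of its change in bond order. The alkene bond of partner B stands at a C9-C4 bond order of 1.38. Over the set, on average the three forming and breaking bonds stand at 35% of their change in bond order. Charge flow between the molecules: partner A has given up 0.07 e of charge at the transition state. Regarding the position of the saddle point, the blind forecast that the transition state would be central does not hold: this is an early transition state.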